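`CC(C)[C:3](=[CH2:8])[N-:6][N+:5]#[C:2]c1ccccc1`

Phenyl on C2, isopropyl on C3 and a methylene end at C8: those are the groups at the reacting atoms in `CC(C)[C:3](=[CH2:8])[N-:6][N+:5]#[C:2]c1ccccc1>>CC(C)[C:3]1=[N:6][N:5]=[C:2](c2ccccc2)[CH2:8]1`. The step drawn here, read from left to right, is a 1,5-electrocyclisation of an N-vinyl nitrile imine.

Left side: an open chain, neutral overall, with formal charges on two neighbouring nitrogens, minus on N6 and plus on N5. C2 is triple-bonded to N5, and its only other partner is the phenyl ring. N6 is bonded to C3, and C3 is double-bonded to C8, which makes up the vinyl part of the molecule. C8 carries two hydrogens and is the end of the chain.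

Right side: a ring of five atoms in the order C2, N5, N6, C3, C8, closing back to C2, with no formal charges anywhere. The one new bond is C2-C8, and it closes the ring. No bond is gone outright; the other changes are changes of order. C3-C8 drops to a single bond, N6-C3 rises to a double bond, and C2-N5 goes from triple to double as drawn. C2 now has three neighbours: N5, the phenyl ring and C8. C8 has two heavy neighbours, C3 and C2, where the open chain gave it only C3.

Reaction energies are differences between the reactant and the product, each at its lowest located minimum; the two levels differ in how the energy is computed, not in the structures: the geometries are those of B3LYP-D3(BJ)/def2-SVP; the comparison is of electronic energies in the gas phase. The reaction energy of this step is -39.9 kcal/mol at B3LYP-D3(BJ)/def2-SVP, -51.3 kcal/mol at ωB97M-V/def2-TZVP: a shift of -11.4 kcal/mol. Over 133 counted steps of this class, the shift has its median at -11.2 kcal/mol; -12.4 kcal/mol to -10.3 kcal/mol holds eight of ten; this step, one of those counted, lies inside that span. For a further step of this class, take 11.2 kcal/mol off its reaction energy at B3LYP-D3(BJ)/def2-SVP to estimate the one at ωB97M-V/def2-TZVP, give or take 1.2 kcal/mol, that span's farthest reach from its median; the margin is on the shift between the two levels alone, not on how accurate either level is. For this step the rule yields -39.9 kcal/mol less 11.2 kcal/mol, that is -51.1 kcal/mol; the value computed at ωB97M-V/def2-TZVP is -51.3 kcal/mol; the difference, 0.2 kcal/mol, is inside the margin.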